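`CC(C)C[C@H:4]([CH:5]=[CH2:1])[S:9][C:3]#[N:2]`

Six atoms make up the ring in which the bonds change at the transition state: C1, C5, C4, S9, C3 and N2. Drawn out, the reaction is `CC(C)C[C@H:4]([CH:5]=[CH2:1])[S:9][C:3]#[N:2]>>CC(C)C/[CH:4]=[CH:5]/[CH2:1][N:2]=[C:3]=[S:9]`. The starting molecule is an allylic thiocyanate with a single stereogenic carbon, C4. This carbon carries one hydrogen, an isobutyl group, the sulfur S9 and a vinyl group, in which C5 bears one hydrogen and C1 is the methylene end. S9 is joined to C4 and to the cyano carbon C3, and C3 is triply bonded to the terminal nitrogen N2. In the reaction N2-C1 forms, linking the cyano nitrogen to the methylene end of the vinyl group, and S9-C4 breaks, detaching the sulfur from the stereogenic carbon. C4-C5 rises to a double bond, and C5-C1 drops to a single bond. C3-S9 rises to a double bond, and N2-C3 goes from a triple to a double bond. The product is an isothiocyanate: C1 now bears the nitrogen of the new isothiocyanate group, and C4 has lost its stereocentre and is now an alkene carbon of an (E) double bond.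

Of this reaction's class 35 reactions are computed by us and summarised on a card (the numbers of one class's reactions, counted together); each is, as drawn, a [3,3]-sigmatropic rearrangement of an allylic cyanate or thiocyanate to an isocyanate or isothiocyanate; without exception they start from an allyl thiocyanate; the card takes, of each reaction, the path that forms the new stereogenic double bond in the (E) form. Measured from the minimum at the reactant end of the path, every barrier here is an electronic energy at ωB97M-V/def2-TZVP//B3LYP-D3(BJ)/def2-SVP in the gas phase. From 22.5 kcal/mol to 25.4 kcal/mol run the middle eight tenths of the card's barriers; the median of all is 22.8 kcal/mol. For a member left out, the estimate by the others' median lies 1.0 kcal/mol from its calculated barrier on the mean; it comes within two kcal/mol for 74% of the members. Without this reaction in the count the card's median, its estimate, is 22.8 kcal/mol. This reaction's barrier from the calculation itself is 23.7 kcal/mol. Among the card's barriers this one lies inside the span that holds eight of ten. The estimate is 0.9 kcal/mol too low; this miss is about as large as the card's mean error, 1.0 kcal/mol. At the saddle point, for N2-C1 eight of ten of the card's reactions have 2.16 Å to 2.25 Å, the card estimates 2.24 Å, and the calculation gives 2.18 Å; for S9-C4 eight of ten of the card's reactions have 2.60 Å to 2.69 Å, the card estimates 2.65 Å, and the calculation gives 2.63 Å.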